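Begin with what the forecaster could see, and what it could not. It had the structures, the bonds that change, the level and the medium of the calculation, and every computed number stayed hidden from it. You get the same view now: `C/[CH:2]=[CH:4]/[CH:3]=[CH:7]/C.c1coc([CH:9]=[O:5])n1>>C[C@H:2]1[CH:4]=[CH:3][C@@H:7](C)[O:5][C@@H:9]1c1ncco1`. The step drawn here, read from left to right, is a hetero-Diels-Alder reaction of a diene with a heterodienophile. Partner A is `C/[CH:2]=[CH:4]/[CH:3]=[CH:7]/C`, which bears C2, C3, C4 and C7, and partner B is `[O:5]=[CH:9]c1ncco1`, which bears O5 and C9.

Read the labels with me. C2 and C7 are the two ends of the diene, and each carries a methyl group. C9 is the aldehyde carbon, joined to the oxazole ring, and O5 is its oxygen. Two bonds form, C2-C9 and C7-O5, and they close a ring of six atoms: C2, C4, C3, C7, O5 and C9. C4-C3 rises to a double bond, while C2-C4, C3-C7 and C9-O5 each drop to a single bond. The path is the exo one.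

Where would the forecaster go from there? The forecaster reasoned that the oxazole ring would make the aldehyde a reasonable acceptor for partner A. It reasoned that electrons would flow from the diene into the carbonyl. It expected C9 to be by far the better acceptor end of the carbonyl. It thought the methyl group on C2 would push C2-C9 on early. The forecaster reasoned that the hard and electronegative O5 would lag and that C7-O5 would stay long at the saddle point. The forecaster concluded that the transition state would be central overall because one bond would be advanced and the other barely begun. How high should the climb be? The forecaster reasoned that the strong pi bond of the carbonyl would make the step costly. It expected the product to gain less than in an all-carbon case. It thought the oxazole ring and the methyl groups of the diene would help.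

Now open the calculation. It locates a saddle point with a single imaginary frequency of 479i cm-1, and along the path the bonds change in one stage. How long is the carbon-carbon contact there? The optimised structure has a C2-C9 distance of 2.15 Å at the transition state. The forecast of 2.05 Å for C2-C9 turned out 0.10 Å too short, which counts as a hit. And the oxygen side? Here you find a C7-O5 distance of 1.94 Å. The forecast of 2.45 Å for C7-O5 turned out 0.51 Å too long.

How far have the bonds come? The charges are IAO charges and the bond orders are of Wiberg's kind, in the IAO basis, at B3LYP-D3(BJ)/def2-SVP. The saddle point carries a C2-C9 bond order of 0.41 at the transition state and a C7-O5 bond order of 0.41. Inside partner A you read a C4-C3 bond order of 1.47, a C2-C4 bond order of 1.39 and a C3-C7 bond order of 1.36. Partner B has a C9-O5 bond order of 1.39. The two forming bonds have made 43% of their change in bond order on average. The structure shows a synchronicity of 0.99 at the transition state. The blind forecast that the transition state would be central holds: this is a central transition state. At the transition state, C7-O5 and C2-C9 are about equally far along. The forecaster's guess that one bond would be advanced and the other barely begun does not hold. What about the motion across the saddle point? C2-C9 makes up 53% of the stretching of the two forming bonds in the imaginary mode, and C7-O5 makes up 47% of the stretching of the two forming bonds in the imaginary mode.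

Now the energy. The setting, unless another is named: electronic energy, ωB97M-V/def2-TZVP//B3LYP-D3(BJ)/def2-SVP, the gas phase, with a barrier measured from the separated molecules. What does it cost to bend the two partners into that shape? The electronic distortion energy of partner A at B3LYP-D3(BJ)/def2-SVP in the gas phase, 27.8 kcal/mol, is larger than that of partner B, 12.3 kcal/mol. Against that stands an electronic interaction energy of -25.0 kcal/mol between the two distorted partners at the transition state at B3LYP-D3(BJ)/def2-SVP in the gas phase. What about the whole step? The calculation has a -28.2 kcal/mol reaction energy at ωB97M-V/def2-TZVP//B3LYP-D3(BJ)/def2-SVP in the gas phase, in electronic energy, between the separate, relaxed molecules of the two sides. And how high is the climb? One figure is a 15.0 kcal/mol barrier at B3LYP-D3(BJ)/def2-SVP in the gas phase, in electronic energy, above the separated molecules. The second figure is a 20.3 kcal/mol barrier at ωB97M-V/def2-TZVP//B3LYP-D3(BJ)/def2-SVP in the gas phase, in electronic energy, above the separated molecules. The blind forecast of 24.0 kcal/mol for the barrier in electronic energy above the separated molecules at ωB97M-V/def2-TZVP//B3LYP-D3(BJ)/def2-SVP in the gas phase turned out 3.7 kcal/mol too high.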